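Which bonds are made and broken in the reaction `COC(=O)[C:7]1=[C:10](c2cccc(C#N)c2)[N:8](C)[C:2](=[O:6])[C:3]1=[O:4]>>COC(=O)[C:7](/[C:10](c1cccc(C#N)c1)=[N:8]/C)=[C:3]=[O:4].[C-:2]#[O+:6]`, and what barrier does this step have?

As drawn, from left to right, this step is a loss of carbon monoxide from a pyrrole-2,3-dione to an imidoylketene.

Two bonds have to be broken, N8-C2 and C2-C3. No bond has to be made between atoms that are apart in the reactant; every other change is one of bond order between atoms already joined. The reactant is a five-membered ring of C7, C10, N8, C2 and C3, with a double bond between C7 and C10. C2 and C3 are neighbouring carbonyl carbons, C2 bearing O6 and C3 bearing O4. N8 is the ring nitrogen: it bears a methyl group and is bonded to C10 and C2. The link N8-C2 is an amide bond. C7 bears the methyl ester group, and C10 bears a phenyl ring with a cyano group meta to the point of attachment.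

N8-C2 breaks and the ring opens at the amide link. C2-C3 breaks and C2 leaves the skeleton with O6. Within the skeleton, N8-C10 rises to a double bond, C7-C10 drops to a single bond and C3-C7 rises to a double bond. The new open-chain product has an imine at C10, whose nitrogen N8 still bears its methyl group, and a ketene at C3, which is doubly bonded to both C7 and O4; C7 also bears the ester group and C10 the cyanophenyl ring. In the second product, C2-O6 rises to a triple bond, with a formal negative charge on C2 and a formal positive charge on O6: a free molecule of carbon monoxide.

Both barriers are electronic energies in the gas phase, counted from the reactant at its lowest located minimum, on geometries from B3LYP-D3(BJ)/def2-SVP.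

From B3LYP/def2-SVP to B3LYP-D3(BJ)/def2-SVP this step's barrier goes from 45.7 kcal/mol to 44.9 kcal/mol: by -0.8 kcal/mol.

Eight of ten of the 84 steps of its class computed alike show a move between -1.0 kcal/mol and -0.1 kcal/mol, with a median of -0.5 kcal/mol: this step lies inside that span.

The class's median move, -0.5 kcal/mol, is small: what counts on a next step of this class computed alike is the allowance: the barrier at B3LYP/def2-SVP with the median added came within 0.5 kcal/mol of the barrier at B3LYP-D3(BJ)/def2-SVP in eight of ten or more of these steps.

Held against this step: the sum, 45.2 kcal/mol, lies 0.3 kcal/mol from the barrier at B3LYP-D3(BJ)/def2-SVP, 44.9 kcal/mol: inside the allowance.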